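Look at what sits on the reacting atoms in this reaction: `C=C[C:3]#[N+:1][O-:6].C1CC[C:4](=[S:2])CC1>>C=C[C:3]1=[N:1][O:6][C:4]2(CCCCC2)[S:2]1`. Start with C3 in `C=C[C:3]#[N+:1][O-:6]`. What does it carry? It has two neighbours, a vinyl group and N1, and no hydrogen. N1 holds the formal positive charge and O6 the formal negative one, and O6 is bonded to N1 alone. Now turn to C4 in `C1CC[C:4](=[S:2])CC1`. It is a member of a six-membered carbon ring, both of its ring neighbours are methylene groups, and S2 is joined to it by a double bond. S2 has no other neighbour. So the atoms that take on new partners are C3 and O6 from one molecule, and C4 and S2 from the other.

As drawn, from left to right, this step is a 1,3-dipolar cycloaddition of a nitrile oxide to a thiocarbonyl group.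

Which bonds form? Two of them: C3-S2 and O6-C4. The sulfur of the thiocarbonyl group goes to the nitrile carbon C3, and the oxygen O6 goes to the ring carbon C4. Which bonds break? As drawn, none breaks outright; bond orders change instead. S2-C4 drops to a single bond. C3-N1, drawn triple in the reactant, is drawn double in `C=C[C:3]1=[N:1][O:6][C:4]2(CCCCC2)[S:2]1`. The formal charges on N1 and O6 are gone from the product.

Now trace the new ring in that product. Go from C3 to N1, on to O6, then to C4, then to S2, and back to C3. What does C4 bear at the end? It has four single bonds: one to O6, one to S2 and one to each of its two methylene neighbours. C4 therefore belongs to two rings, the new one and the carbon ring it came with, and that carbon ring is otherwise drawn as it was. What happens to the vinyl group? It stays on C3, and its double bond is drawn the same on both sides of the arrow. C3 now has S2 and N1 as its ring neighbours. The calculation has C3, N1, O6, C4 and S2 in a ring of five atoms at the saddle point.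

A bond's progress is the share made of its change in Wiberg bond order from end to end of the path; the energies, electronic, in the gas phase, at B3LYP-D3(BJ)/def2-SVP, count from the complex of the two partners. 8.6 kcal/mol up to the saddle point, -33.7 kcal/mol from end to end of the path. At the saddle point C3-S2 measures 2.49 Å (bond order 0.26) and O6-C4 measures 2.31 Å (bond order 0.21). On the mean the two forming bonds have come 24% of their way at the saddle point; the 64 steps of its class computed alike show a median of 23%, eight of ten between 18% and 24%: this step lies at the upper edge of that span, within a point of its end. Halved at the median of their reaction energies, -35.4 kcal/mol, these steps show a median of 20% at the saddle points of the more downhill half and of 24% in the other half: in this class the bonds have come less far at the saddle points of the more downhill steps; this step is of the less downhill half. Beside two other classes computed alike, from the most downhill on, each with its median reaction energy and the median of how far the bonds have come at its saddle points: this step's own class, 64 steps: -35.4 kcal/mol, 23%; 251 steps of the kind a [2+2] cycloaddition of two ketenes to a 4-alkylidene beta-lactone (the diketene type): -30.7 kcal/mol, 33%; 138 steps of the kind a [1,5]-sigmatropic shift of an acyl group around a cyclopentadiene ring: -1.4 kcal/mol, 50%. In this step's class the bonds have come within 5 points of the class's median in eight of ten or more of the steps: so much to allow for on a next step of the class; less far the more downhill that next step is. For steps of this kind the more reliable ωB97M-V/def2-TZVP puts the reaction energy about 10 kcal/mol lower than B3LYP-D3(BJ)/def2-SVP does, which would make it about -44 kcal/mol for this step. At ωB97M-V/def2-TZVP the median reaction energy for this step's class would be about -45 kcal/mol in place of -35.4 kcal/mol.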